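`CS[C:8](=[S:9])[O:6][c:5]1ccccc1C(=O)C(F)(F)F>>CS[C:8]([S:9][c:5]1ccccc1C(=O)C(F)(F)F)=[O:6]`

`CS[C:8](=[S:9])[O:6][c:5]1ccccc1-c1ccc(Br)cc1>>CS[C:8]([S:9][c:5]1ccccc1-c1ccc(Br)cc1)=[O:6]`

The two reactions drawn here belong to one class: read from left to right, each is a 1,3 shift of an aryl group from oxygen to sulfur in O-aryl thiono compounds.

Between the two starting materials, one group changes: the substituent on the ring carbon beside C5 is a trifluoroacetyl group in the trifluoroacetyl member and a 4-bromophenyl ring in the 4-bromophenyl member. Everything else in the two drawings is identical. Each starting material has a benzene ring whose carbon C5 carries oxygen O6. O6 links that ring to C8, a thiocarbonyl carbon. C8 holds sulfur S9 by a double bond and also bears a methylthio group, which stands unchanged on both sides of the arrow.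

The bond changes are the same in both members. The C5-S9 bond forms and the C5-O6 bond breaks. O6-C8 rises to a double bond, and C8-S9 drops to a single bond.

The varied group stands ortho to O6, on the ring carbon directly next to C5. That places it next to an atom that gains one bond and loses another, and none of its own bonds is among those that change. In the trifluoroacetyl member, the ring carbon holds a ketone carbonyl whose carbon carries a trifluoromethyl group. In the 4-bromophenyl member, it holds a second benzene ring, joined through a single carbon-carbon bond, with bromine at the position opposite that link.

Each product has the ring on S9, and C8 is now a carbonyl carbon carrying O6, S9 and the methylthio group. The ortho group stands where it stood in the starting material.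

The numbers compared are electronic energies in the gas phase; which barrier is the lower is said only for gaps over 1.0 kcal/mol; both members' barriers are counted from the reactant at its lowest located minimum; the energies at both levels rest on the geometries optimised at B3LYP-D3(BJ)/def2-SVP.

At B3LYP/def2-SVP the barrier is 35.8 kcal/mol for the trifluoroacetyl member and 40.1 kcal/mol for the 4-bromophenyl member; the trifluoroacetyl member's is the lower by 4.3 kcal/mol.

At B3LYP-D3(BJ)/def2-SVP one finds a barrier of 36.7 kcal/mol for the trifluoroacetyl member and of 40.8 kcal/mol for the 4-bromophenyl member, a gap of 4.1 kcal/mol with the trifluoroacetyl member as the lower.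

Going from B3LYP/def2-SVP to B3LYP-D3(BJ)/def2-SVP, the barrier of the trifluoroacetyl member moves by +0.9 kcal/mol, that of the 4-bromophenyl member by +0.7 kcal/mol; the 4-bromophenyl member's barrier less the trifluoroacetyl member's makes a gap of +4.3 kcal/mol before the change and of +4.1 kcal/mol after, a move of 0.2 kcal/mol.

Over 160 counted pairs, made of 145 reactions of this class, barriers move by 0.3 kcal/mol in the median, gaps by 0.1 kcal/mol, each taken without its sign; in eight of ten pairs the gap moves by 0.5 kcal/mol at most; of the 48 pairs whose gap is called at B3LYP/def2-SVP, the order at B3LYP-D3(BJ)/def2-SVP is the same in 39, the reverse in none and too close to call in 9; this pair is one of those counted.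

For a further pair of this class, the gap at B3LYP/def2-SVP stands for the gap at B3LYP-D3(BJ)/def2-SVP, give or take 0.5 kcal/mol in eight cases of ten; against a gap's 0.1 kcal/mol, a barrier's own median move is 0.3 kcal/mol: twice as much or more; the 0.5 kcal/mol comes from the spread of the gaps' moves and says nothing of the error of either level.

This pair's gap moves by 0.2 kcal/mol, within the allowance of 0.5 kcal/mol; the order of the two holds, with the trifluoroacetyl member the lower at B3LYP/def2-SVP as at B3LYP-D3(BJ)/def2-SVP.

How often such an estimate holds was counted on some computed cases of the class; for further cases it may hold less often.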